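The atoms and the bonds stay the same on both sides of this step. Start and end are drawn alike: `C(F)(F)([C@H]([CH2:10][c:3]1n2ncnc2n[c:8]([Cl:6])[c:4]1-[c:5]1[c:9]([F:7])cc(c[c:2]1[F:1])F)C)F`. Nothing forms and nothing breaks. I look for the bond that carries the motion, and it is C4-C5. On one side sits a fused ring system with a triazole in it. On the other sits a benzene ring with fluorines on it. The side chain carries a stereocentre. The motion is a biaryl-type turn through the plane. I want one source for every number here, shapes and energies alike. The neural network potential OrbMol v2 produced both energies and geometries. Now I read the drawing atom by atom. Next to the axis, C8 bears a chlorine, C3 bears a methylene carbon, C2 bears a fluorine and C9 bears a fluorine. Then I turn one ring in my head until both lie in one plane. In the flat form C3 lines up with C2, and C8 with C9. A second flat form, C3 beside C9, was left out.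

The forecaster judged that the link between the rings was worth little against the contacts around the bond, and it placed the rings almost square to each other, tipped a little by the chiral chain and the unequal neighbours. It reasoned that the passage through the flat form forced two contacts at once, the methylene against one fluorine and the chlorine against the other. The small size of fluorine, it thought, kept the cost well below that of a fully bulky biaryl. Yet the chlorine and the methylene could not easily bend away, for the methylene was buttressed by the bridgehead nitrogen of the fused triazole and its chain could turn only H10 towards F1. Splayed exocyclic bonds, bowed rings and a stretched C4-C5 offered some relief, while electrostatic repulsion between chlorine and fluorine added a little. It settled on a moderate barrier, with the passage staggered rather than perfectly flat.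

Now the calculation. I begin with the shape and leave the energy for last. How do the rings stand along the path? The twist of one ring against the other moves from about 70° through 6° at the top to about 70°. The guess for the twist at the start, 80°, lay about 10° too wide. What does the torsion say? The torsion angle C3-C4-C5-C9 is -175° at the top. Does the bond itself stretch? C4-C5 runs from 1.48 Å at the outset to 1.49 Å at the top and to 1.48 Å at the finish. Does the angle at C4 open? The angle C3-C4-C5 goes from 121° at the outset to 125° at the top and to 121° at the finish. Then I check the contacts. Where C3 passes C2, the nearest approach is H10···F1 at 2.10 Å. On the edge where C8 faces C9, the closest contact at the top is Cl6···F7 at 2.63 Å.

What does the passage cost? Gas-phase electronic energy is meant, counted from the starting form. The path carries a barrier of 36.9 kcal/mol. The path was followed from a single starting conformer. And the ends? End minus start comes to 0.0 kcal/mol, and the two count as level. I note what stands behind my source. The potential approximates ωB97M-V with def2-TZVPD. How did the forecast do on energy? The forecast of 22.0 kcal/mol for the barrier turned out 14.9 kcal/mol too low.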